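What happens in the step `C[O:5][C:9](C)(C)/[N:4]=[CH:6]/O>>C[O:5][CH:6](O)[N:4]=[C:9](C)C`, and how far is its barrier corrected?

The ring of reacting atoms at the saddle point has four atoms: O5, C9, N4 and C6, in that sequence round the ring. A class here gathers steps in which the same bonds change; in this step a carbon-oxygen bond forms, a carbon-oxygen bond breaks, a carbon-nitrogen single bond becomes a double bond and a carbon-nitrogen double bond becomes a single bond; its fellow members are steps that start from one molecule, from a public data set, recomputed here. In the steps of one class the same bonds change and the same ones share an atom; the members have at most 9 non-hydrogen atoms.

The reactant is a single open-chain molecule. C9 is a carbon with four single bonds: to two methyl groups, to the methoxy oxygen O5 and to the nitrogen N4. N4 carries no hydrogen and is joined by a double bond to C6, which bears one hydrogen and a hydroxyl group. O5 bears a methyl group and is bonded to C9. C6-O5 forms and C9-O5 breaks in the same step. C6-N4 drops to a single bond and C9-N4 rises to a double bond. In the product, C6 has four single bonds: to hydrogen, to the hydroxyl group, to the methoxy oxygen O5 and to N4. C9 now bears the two methyl groups and the new double bond to N4.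

B3LYP-D3(BJ)/def2-SVP, gas phase, for energies, geometries and harmonic frequencies alike; in this class one molecule passes through the saddle point, and both barriers count from the minimum at the reactant end of the path. At absolute zero the vibrations still hold energy, the zero-point energy; its change up to the saddle point corrects the electronic barrier. In electronic energy the barrier is 53.0 kcal/mol, with zero-point energy 50.6 kcal/mol: this step's correction comes to -2.4 kcal/mol. Four in five of 66 counted steps of the class show a correction from -2.8 kcal/mol to -1.3 kcal/mol, median -2.2 kcal/mol; this step's correction lies inside that range. Taking 2.2 kcal/mol off the electronic barrier of each of these steps gave the one with zero-point energy to within 0.9 kcal/mol in at least four cases in five: the margin to keep. Checked on this step itself: 50.8 kcal/mol from the rule, 50.6 kcal/mol from the calculation, a distance of 0.2 kcal/mol, inside the margin.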